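What can be read off the drawn structures before any number is asked for? The ketone `CC1C[CH:8](C)[C:9]1=O` is a ring of four carbons. C9 is its carbonyl carbon, and C8 sits next to it in the ring and bears a methyl group and one hydrogen. The other ring neighbour of C9 carries a methyl group too. The second reactant is carbon dioxide, `O=[C:1]=[O:5]`, in which C1 is doubly bonded to O5 and to a second oxygen. The product `CC1C[CH:8](C)[C:1](=O)[O:5][C:9]1=O` is a ring of six atoms in which C1 and O5 stand between C8 and C9.

Which bonds have to change between these pictures? C8-C1 forms. C9-O5 forms. C8-C9 breaks. C1-O5 drops to a single bond. The four reacting atoms make up a ring of four at the transition state.

What would one say of this from the structures alone? The forecaster reasoned that a saturated carbon-carbon bond is a poor nucleophile, and that an insertion into it should be costly. It reasoned that the methyl group on C8 would help this carbon to bridge two centres. The small ring was thought to weaken C8-C9 already in the reactant, so its cleavage was expected to come easily. With no catalyst and no strongly polarised bond to help, the forecaster expected a high barrier all the same. For the geometry, the forecaster pictured C8-C9 as markedly stretched, and it expected C8-C1 to be still long. By change in bond order, the forecaster expected the cleavage of C8-C9 to be further along than the making of C8-C1.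

How long are the three bonds at the saddle point? The calculation gives 1.90 Å for C8-C1 and 2.31 Å for C9-O5 and 2.22 Å for C8-C9 at the transition state. On the new carbon-carbon bond, the forecast of 2.05 Å for C8-C1 came out 0.15 Å too long, which counts as a hit. On the breaking bond, the forecast of 2.00 Å for C8-C9 came out 0.22 Å too short.

Lengths of unlike bonds are hard to set side by side, and a common scale has to be named: the charges are IAO charges and the bond orders are of Wiberg's kind, in the IAO basis, at B3LYP-D3(BJ)/def2-SVP on the data set's geometries. On that scale the calculation shows that C8-C9 has made 73% of its change in bond order at the transition state, and that C8-C1 has made 51% of its change in bond order. As for these two bonds, the blind forecast that C8-C9 would be further along than C8-C1 at the transition state has the numbers leaning in its favour: they put C8-C9 ahead, though not by enough on every measure for a firm call. What of the carbon-oxygen bond that closes the new ring? There C9-O5 has made 13% of its change in bond order at the transition state, and at the transition state, C9-O5 is less advanced than C8-C1. What has become of the double bond of carbon dioxide? The calculation finds C1-O5 with a bond order of 1.51 at the transition state. How evenly do the changes run? The calculation gives a synchronicity of 0.64 at the transition state, and on average the three forming and breaking bonds stand at 46% of their change in bond order at the transition state. Which side does this picture look like? By the calculation, the saddle point is central.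

How is the charge spread over the four atoms? The calculation puts -0.19 e on C8 at the transition state and 0.53 e on C1. On the other pair it puts 0.49 e on C9 and -0.51 e on O5.

Only now the energies, and a sceptic wants to know what kind they are and whose. The convention is this: unless something else is named, an energy here is an electronic energy at B3LYP-D3/TZVP in the gas phase, and a barrier is counted from the separate reactants, each as the data set optimised it on its own. The energies are the RGD1 data set's own, at B3LYP-D3/TZVP; the set assigned the saddle point to this reaction with a trained classifier and reports no path followed from it at a DFT level; bond orders and charges are ours, at B3LYP-D3(BJ)/def2-SVP on the data set's geometries.

How high is the climb? The calculation gives a 58.5 kcal/mol barrier in electronic energy at B3LYP-D3/TZVP in the gas phase (above the separate reactants, each as the data set optimised it on its own). On this number, the blind forecast of 58.0 kcal/mol for the barrier in electronic energy at B3LYP-D3/TZVP in the gas phase (above the separate reactants, each as the data set optimised it on its own) came out 0.5 kcal/mol too low, which counts as a hit. How do the two sides compare? The calculation gives a reaction energy of -10.9 kcal/mol in electronic energy at B3LYP-D3/TZVP in the gas phase (between the molecules of the two sides, each as the data set optimised it on its own). And the way back, from the anhydride ring to ketone and carbon dioxide? For that the calculation gives a 69.4 kcal/mol reverse barrier in electronic energy at B3LYP-D3/TZVP in the gas phase (above the product as the data set optimised it on its own).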